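Which ring of atoms holds the bond changes in `Cl[C:9]([CH:7]=[CH2:6])=[CH2:3].C[CH:5]=[S:2]>>C[C@@H:5]1[CH2:3][C:9](Cl)=[CH:7][CH2:6][S:2]1`? The reacting atoms C3, C9, C7, C6, S2 and C5 form a ring of six atoms at the saddle point, and the transition state is endo, with methyl as the reference group.

As drawn, from left to right, this step is a hetero-Diels-Alder reaction of a diene with a thiocarbonyl compound.

What are the two molecules? The diene `[CH2:6]=[CH:7][C:9](=[CH2:3])Cl` has its double bonds at C3-C9 and C7-C6, joined through the single bond C9-C7, with chlorine on C9; C3 and C6 are methylene ends. The thiocarbonyl compound `C[CH:5]=[S:2]` has its double bond at C5-S2, and C5 bears methyl and hydrogen.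

Which bonds change? C3-C5 forms and C6-S2 forms. C3-C9 drops to a single bond, C7-C6 drops to a single bond, C5-S2 drops to a single bond, and C9-C7 rises to a double bond.

What is new in the product? The product `C[C@@H:5]1[CH2:3][C:9](Cl)=[CH:7][CH2:6][S:2]1` has a new ring with S2 as its one heteroatom, and C5 is now a stereocentre bearing methyl, hydrogen, C3 and S2.

The class here is one where two molecules meet at the saddle point; the barriers stand above the separated molecules, and B3LYP-D3(BJ)/def2-SVP supplied energies, geometries and harmonic frequencies, for ideal gases at 298.15 K, 1 atm each. Three terms lead from the electronic barrier to the free energy of activation: zero-point energy, thermal enthalpy, and minus the temperature times the entropy, each as a change. The correction of +14.4 kcal/mol carries this step's electronic barrier, 3.8 kcal/mol, to the barrier in free energy, 18.2 kcal/mol. +13.3 kcal/mol is the entropy term by itself: where two molecules moved and turned freely, one unit does so at the saddle point, and the rest has become vibration. 148 of this class's steps give a median correction of +14.7 kcal/mol; their middle four fifths span +13.8 kcal/mol to +15.8 kcal/mol; the step told here lies inside that range. On a further step of the class add 14.7 kcal/mol to the electronic barrier and keep a margin of 1.1 kcal/mol: that held in at least four of five counted steps. Here: 18.5 kcal/mol by the sum, 18.2 kcal/mol by the calculation: 0.3 kcal/mol apart, inside the margin.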